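The forecaster could see the structures on both sides of the arrow and the bonds that change, and it could see no number of the calculation. Those structures are `Fc1cc(F)c[n:5]c1.Clc1ccc([C:1](=[O:9])[O:2][OH:8])cc1>>Fc1cc(F)c[n+:5]([O-:8])c1.Clc1ccc([C:1]([OH:9])=[O:2])cc1`. The step drawn here, read from left to right, is an oxidation of a pyridine at nitrogen to its N-oxide by a peracid. In the calculation, partner A is `Fc1c[n:5]cc(F)c1`, which bears N5, and partner B is `[O:9]=[C:1]([O:2][OH:8])c1ccc(Cl)cc1`, which bears C1, O2, H8, O8 and O9.

What do the drawings say? On the left, O8 is bonded to O2 and to H8, and O9 is doubly bonded to C1. On the right, N5 carries O8, and the former H8 sits on O9. Two bonds form, N5-O8 and H8-O9, and two break, O8-H8 and O8-O2.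

What did the forecaster make of this? The forecaster reasoned that N5 would act as the nucleophile and attack O8 along the axis of the weak oxygen-oxygen bond. It reasoned that H8 would pass from O8 to O9 in the same motion. The two fluorines should drain electron density from the nitrogen lone pair and should raise the barrier. The chlorine on the aryl ring should lower the barrier somewhat, but it should not make up for the reluctant nitrogen. The fluorines should also pull the transition state later. The forecaster expected a partly formed N5-O8 bond at the transition state, shortened by that pull. The forecaster reasoned that H8 would stay essentially on O8, since the proton transfer would trail the heavy-atom motion. The forecaster concluded that the transition state would be central between reactant and product.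

Does a single saddle point connect the two sides? The calculation locates one with a single imaginary frequency of 427i cm-1, and the path runs in one stage.

How high is the climb? What follows is electronic energy at ωB97M-V/def2-TZVP on geometries from B3LYP-D3(BJ)/def2-SVP in the gas phase, with each barrier counted from the separated molecules, wherever nothing else is named. The opening figure comes from pulling the partners into their transition-state shapes: the 1.2 kcal/mol of electronic energy to distort partner A, the 33.3 kcal/mol of electronic energy to distort partner B and the electronic interaction energy of -20.5 kcal/mol between them add up to the barrier of 14.0 kcal/mol in electronic energy above the separated molecules at B3LYP-D3(BJ)/def2-SVP in the gas phase. For the climb as a whole, the calculation arrives at a barrier of 24.1 kcal/mol in electronic energy above the separated molecules at ωB97M-V/def2-TZVP//B3LYP-D3(BJ)/def2-SVP in the gas phase. The blind forecast of 19.5 kcal/mol for the barrier in electronic energy above the separated molecules at ωB97M-V/def2-TZVP//B3LYP-D3(BJ)/def2-SVP in the gas phase was 4.6 kcal/mol too low. Across the whole step, the energy balance is a reaction energy that comes to -20.6 kcal/mol in electronic energy between the separate, relaxed molecules of the two sides at ωB97M-V/def2-TZVP//B3LYP-D3(BJ)/def2-SVP in the gas phase.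

Where do the atoms stand at the saddle point? The optimised structure has N5-O8 at 1.79 Å at the transition state. The forecast of 1.93 Å for N5-O8 was 0.14 Å too long, which counts as a hit. The path closes with N5-O8 at 1.28 Å at the product end of the path.

The proton comes next. The computed path opens with O8-H8 at 1.00 Å at the reactant end of the path and then has O8-H8 at 1.02 Å at the transition state. The forecast of 1.03 Å for O8-H8 was 0.01 Å too long, which counts as a hit. At the same point, the structure has H8-O9 at 1.57 Å, and O8-H8 at the transition state, 1.02 Å, is shorter than H8-O9, 1.57 Å.

What of the peroxide link itself? The computed path has O8-O2 at 1.42 Å at the reactant end of the path and then O8-O2 at 1.89 Å at the transition state.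

Which way does charge flow between the partners? For this question and the next, bond orders are Wiberg bond orders in the IAO basis and charges are IAO charges, at B3LYP-D3(BJ)/def2-SVP. At the saddle point, partner A has given up 0.43 e of charge at the transition state, and partner B has taken up 0.43 e of charge at the transition state. N5 carries a charge of -0.22 e on N5 at the reactant end of the path and then a charge of -0.01 e on N5 at the transition state. O2 carries a charge of -0.18 e on O2 at the reactant end of the path and then a charge of -0.40 e on O2 at the transition state. On the orbital side, the gap from the HOMO of partner B to the LUMO of partner A at B3LYP-D3(BJ)/def2-SVP, 6.0 eV, is larger than the gap from the HOMO of partner A to the LUMO of partner B at B3LYP-D3(BJ)/def2-SVP, 5.3 eV.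

How far has each bond come, and what does the transition state look like as a whole? The two bonds between heavy atoms at O8 show an N5-O8 bond order of 0.50 at the transition state and an O8-O2 bond order of 0.44. In terms of progress, N5-O8 has made 38% of its change in bond order, and O8-O2 has made 54% of its change in bond order. For the two bonds to H8, H8-O9 has made 25% of its change in bond order, and O8-H8 has made 5% of its change in bond order. O8-O2 is further along than N5-O8 at the transition state. On average the four forming and breaking bonds stand at 31% of their change in bond order at the transition state. The blind forecast that the transition state would be central does not hold: this is an early transition state.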